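Which bonds have to be made and broken when the two molecules of `C[c:6]1[n:5][n:11][cH:9][n:7][n:8]1.C1CC1[C:10]#[CH:3]>>C[C@@:6]12[N:5]=[N:11][C@@H:9]([N:7]=[N:8]1)[C:10](C1CC1)=[CH:3]2` become one? The step drawn here, read from left to right, is a Diels-Alder reaction of an azine with an alkyne. Two bonds form: C6-C3 and C9-C10. No bond breaks in the drawing; the other changes are changes of bond order. C3-C10, the triple bond of the alkyne, becomes a double bond. In the ring of the azine, C6-N8, C6-N5, N7-C9 and N11-C9 each drops to a single bond, and N8-N7 and N5-N11 each rises to a double bond. The azine is `C[c:6]1[n:5][n:11][cH:9][n:7][n:8]1`, a tetrazine: a six-membered ring of four nitrogen atoms and two carbon atoms. Its two carbon atoms, C6 and C9, stand opposite each other, with N5 and N11 on one side and N8 and N7 on the other. C6 carries a methyl group and C9 carries a hydrogen. The alkyne is `[CH:3]#[C:10]C1CC1`: its end carbon C3 carries a hydrogen and its inner carbon C10 carries a cyclopropyl group. The drawing pairs the methyl-bearing C6 with C3, and C9 with the cyclopropyl-bearing C10. The product `C[C@:6]12[CH:3]=[C:10](C3CC3)[C@H:9]([N:7]=[N:8]1)[N:11]=[N:5]2` is one bicyclic molecule with C6 and C9 as its bridgeheads, joined by three bridges of two atoms each: N5-N11, N8-N7 and C3-C10.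

The level is B3LYP-D3(BJ)/def2-SVP in the gas phase, for geometries and harmonic frequencies too; in this class two molecules become one; a reaction energy here is the product side's energy less the reactant side's, taken between the separate, relaxed molecules of the two sides; free energies are for ideal gases at 298.15 K, each species at 1 atm; the entropy term of a correction is minus that temperature times the change of entropy, so a loss of entropy gives it a plus sign. The electronic reaction energy of this step, -40.2 kcal/mol, becomes -22.3 kcal/mol in free energy: the correction amounts to +17.9 kcal/mol. One molecule is left where two moved and turned freely, their lost motion now vibration: the entropy term alone comes to +15.6 kcal/mol; zero-point energy and thermal enthalpy make up the other +2.3 kcal/mol of the correction. Leaving the class aside and counting all 30,148 computed steps in which two molecules become one, none larger than 28 non-hydrogen atoms, the middle one of the corrections is +18.1 kcal/mol; four in five stay between +16.0 kcal/mol and +19.8 kcal/mol; for a step whose class is not counted, that gives the rule by the count of molecules: electronic reaction energy plus 18.1 kcal/mol, margin 2.1 kcal/mol. That count is mostly of cycloadditions, though, and a whole class of any kind can lie outside its margin, often at about 15 kcal/mol. +17.7 kcal/mol is the median correction of 182 counted steps of this one class; four in five of them lie from +15.7 kcal/mol to +19.3 kcal/mol; the step told here stands inside that range. For a further step of the class: add 17.7 kcal/mol to its electronic reaction energy to obtain the one in free energy; margin 2.0 kcal/mol, that range's farthest reach from its median, which covers at least four in five of the counted steps; what the margin covers is the correction's spread, not the error of a reaction energy. This step by the count of molecules: -22.1 kcal/mol, against -22.3 kcal/mol from the calculation, a gap of 0.2 kcal/mol, inside the count's margin of 2.1 kcal/mol. With the class known, -40.2 kcal/mol plus 17.7 kcal/mol comes to -22.5 kcal/mol, which leaves 0.2 kcal/mol to the computed -22.3 kcal/mol, inside the class's margin of 2.0 kcal/mol; here the two rules come equally near.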